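In the reaction `CC[C:6](=[CH2:7])[CH:2]=[O:5].C1C[CH:3]=[CH:8]O1>>CC[C:6]1=[CH:2][O:5][C@@H:3]2CCO[C@@H:8]2[CH2:7]1`, C6 of the open-chain molecule carries an ethyl group and stands between two unsaturated neighbours: the terminal methylene carbon C7, joined to it by a double bond, and the formyl carbon C2, whose own double bond runs to O5. The chain C7, C6, C2, O5 therefore holds two double bonds joined by one single bond, with C7 and O5 at its ends. C7 bears two hydrogens, C2 bears one, and the ethyl group takes no part in the bond changes. The second molecule is a five-membered ring with one oxygen atom. Its only double bond joins C3 and C8, each bearing one hydrogen. C8 is bonded directly to the ring oxygen and C3 to a ring methylene group, so the two alkene carbons differ in their neighbours. The drawn product shows how the two molecules join: C7 is attached to C8, the carbon next to the ring oxygen, and O5 is attached to C3, the carbon next to the ring methylene group. Two bonds form, C7-C8 and O5-C3. Of the three double bonds drawn on the left, none survives in place, and the one double bond of the product lies between C6 and C2. The product's new ring has six atoms, C6, C2, O5, C3, C8 and C7, and it shares C3 and C8 with the original five-membered ring. At the saddle point the reacting atoms form a ring of six atoms, and the transition state is exo.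

Each number in a solvent rests on single points at the gas-phase geometries, in electronic energy at B3LYP-D3(BJ)/def2-SVP, and is set against the gas phase; the barrier is counted from the complex of the two partners; up to 0.5 kcal/mol counts as about the same. The calculation gives a barrier of 25.2 kcal/mol in the gas phase for this step. For acetonitrile, the conductor-like model lowers the barrier by 0.3 kcal/mol; SMD lowers it by 0.5 kcal/mol: both count as about the same as in the gas phase. For toluene, the conductor-like model lowers the barrier by 0.2 kcal/mol; SMD lowers it by 0.3 kcal/mol: both count as about the same as in the gas phase. Acetonitrile and toluene leave the barrier about where the other does, 0.1 kcal/mol apart, both in the conductor-like model. Charges are IAO charges. The labelled atoms are C7, C6, C2 and O5 of the open-chain molecule and C3 and C8 of the five-membered ring: C7-C8 and O5-C3 form, C6-C2 rises to a double bond, and C7-C6, C2-O5 and C8-C3 each drop to a single bond. At the transition state the labelled atoms bear 0.24 e less charge, signs aside, than at the reactant end of the path. Of every 100 steps computed alike whose labelled atoms bear over 0.10 e less charge, signs aside, at the transition state, acetonitrile in the conductor-like model lowers the barrier in 31, leaves it about the same in 36 and raises it in 33: this step is one of the 36 with about the same barrier; in SMD acetonitrile leaves this step's barrier about the same.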